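All four paths share their starting point: one diene and one aldehyde, and nothing else. The diene is `Cl[C:6]([CH:3]=[CH2:5])=[CH2:9]`. C5 and C9 are its two methylene ends, C3 and C6 are its inner carbons, and chlorine stands on C6. The aldehyde is `c1cc(C[CH:7]=[O:2])ccn1`. C7 carries O2 by a double bond, and a methylene group links C7 to the pyridine ring. Every path joins the two ends of the diene to C7 and O2 and closes a ring of six atoms that holds one oxygen. On every path C3-C6 rises to a double bond, C5-C3 and C6-C9 drop to single bonds, and C7-O2 drops to a single bond. At the transition state the reacting atoms form a ring of six atoms on all four paths.

The fork lies in which end of the diene meets which atom of the aldehyde. The para paths form C5-C7 and C9-O2, and the new ring runs C6, C3, C5, C7, O2, C9. They lead to `Cl[C:6]1=[CH:3][CH2:5][C@H:7](Cc2ccncc2)[O:2][CH2:9]1` on the exo para path and to `Cl[C:6]1=[CH:3][CH2:5][C@@H:7](Cc2ccncc2)[O:2][CH2:9]1` on the endo para path. The meta paths form C9-C7 and C5-O2, and the new ring runs C6, C3, C5, O2, C7, C9. They lead to `Cl[C:6]1=[CH:3][CH2:5][O:2][C@@H:7](Cc2ccncc2)[CH2:9]1` on the endo meta path and to `Cl[C:6]1=[CH:3][CH2:5][O:2][C@H:7](Cc2ccncc2)[CH2:9]1` on the exo meta path. Within each pair the two products are drawn as mirror images, but the drawn configuration at C7 is arbitrary, and each path gives both enantiomers.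

Three questions stay open. How far have the new bonds come at each transition state? How high is each barrier? What sets the four transition states apart? Two conventions apply throughout: by bond order is meant the Wiberg bond order in the IAO basis, by charge the IAO charge, at B3LYP-D3(BJ)/def2-SVP. For the energies, what follows is electronic energy at ωB97M-V/def2-TZVP on geometries from B3LYP-D3(BJ)/def2-SVP in the gas phase, with each barrier counted from the separated molecules, wherever nothing else is named.

The exo para path comes first. The two forming bonds have made 42% of their change in bond order on average at the transition state of the exo para path, and the same structure has a synchronicity of 0.89 at the transition state of the exo para path. For this path the calculation finds a 25.8 kcal/mol barrier in electronic energy above the separated molecules at ωB97M-V/def2-TZVP//B3LYP-D3(BJ)/def2-SVP in the gas phase on the exo para path.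

Turning to the meta side, the two forming bonds have made 41% of their change in bond order on average at the transition state of the endo meta path, and the saddle point shows a synchronicity of 0.88 at the transition state of the endo meta path. This path has a 22.8 kcal/mol barrier in electronic energy above the separated molecules at ωB97M-V/def2-TZVP//B3LYP-D3(BJ)/def2-SVP in the gas phase on the endo meta path.

Back on the para side, the two forming bonds have made 42% of their change in bond order on average at the transition state of the endo para path, and the structure there has a synchronicity of 0.86 at the transition state of the endo para path. The computed climb comes out as a 24.8 kcal/mol barrier in electronic energy above the separated molecules at ωB97M-V/def2-TZVP//B3LYP-D3(BJ)/def2-SVP in the gas phase on the endo para path.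

The exo meta path remains. The two forming bonds have made 41% of their change in bond order on average at the transition state of the exo meta path, beside a synchronicity of 0.81 at the transition state of the exo meta path. This path comes to a 22.9 kcal/mol barrier in electronic energy above the separated molecules at ωB97M-V/def2-TZVP//B3LYP-D3(BJ)/def2-SVP in the gas phase on the exo meta path. The transition state is central in all four paths.

Now the two meta paths side by side: the barrier in electronic energy above the separated molecules at ωB97M-V/def2-TZVP//B3LYP-D3(BJ)/def2-SVP in the gas phase of the endo meta path and that of the exo meta path lie 0.1 kcal/mol apart, which counts as about the same. The endo meta path and the exo meta path lie too close to name a winner. Across the four paths the calculation spans a range of 3.0 kcal/mol between the lowest and the highest value of the barrier in electronic energy above the separated molecules at ωB97M-V/def2-TZVP//B3LYP-D3(BJ)/def2-SVP in the gas phase in the series. Setting a para path beside a meta path, the barrier in electronic energy above the separated molecules at ωB97M-V/def2-TZVP//B3LYP-D3(BJ)/def2-SVP in the gas phase on the exo para path, 25.8 kcal/mol, is higher than that on the endo meta path, 22.8 kcal/mol. The other such couple reads alike in form: the barrier in electronic energy above the separated molecules at ωB97M-V/def2-TZVP//B3LYP-D3(BJ)/def2-SVP in the gas phase on the endo para path, 24.8 kcal/mol, is higher than that on the exo meta path, 22.9 kcal/mol.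

What sets the transition states apart? Turning to the two new bonds of the exo meta path, at the transition state of the exo meta path, C5-O2 is less advanced than C9-C7. Each path also has one diene end bonding to C7 and one bonding to O2, and the charges of these two ends can be set side by side. The exo para path shows a charge of -0.29 e on C5 at the transition state of the exo para path and a charge of -0.13 e on C9. The endo meta path shows a charge of -0.31 e on C9 at the transition state of the endo meta path and a charge of -0.12 e on C5. The endo para path shows a charge of -0.29 e on C5 at the transition state of the endo para path and a charge of -0.14 e on C9. The exo meta path shows a charge of -0.31 e on C9 at the transition state of the exo meta path and a charge of -0.12 e on C5.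

For the four products, in rising order of the reaction energy in electronic energy between the separate, relaxed molecules of the two sides at ωB97M-V/def2-TZVP//B3LYP-D3(BJ)/def2-SVP in the gas phase: the endo meta path, -30.2 kcal/mol, and the exo meta path, -30.2 kcal/mol, and the endo para path, -29.9 kcal/mol, and the exo para path, -29.7 kcal/mol, about the same. The small gap between the enantiomeric para products can only come from the conformers computed.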